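Which bonds have to be made and broken in this reaction: `CC(=O)Oc1ccc([C:3]#[N+:5][S-:8])cc1.Br[C:1]#[CH:7]>>CC(=O)Oc1ccc(-[c:3]2[n:5][s:8][c:1](Br)[cH:7]2)cc1`?

The step drawn here, read from left to right, is a 1,3-dipolar cycloaddition of a nitrile sulfide to an alkyne.

Two bonds form: C3-C7 and S8-C1. And what breaks? No bond breaks outright. C3-N5 and C7-C1, each drawn triple in its reactant, drop in order.

Now you can look at what carries those bonds. One molecule is the nitrile sulfide, a chain of three atoms, C3, N5 and S8, attached through C3 to a benzene ring. C3 is triple-bonded to N5, and N5 is joined to S8 by a single bond. The formal charges are drawn as plus on N5 and minus on S8. Para to the carbon that bears C3, the benzene ring carries an acetate ester group, bound to the ring through its single-bonded oxygen. That ester group is drawn the same on both sides of the arrow.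

The other molecule is bromoacetylene, an alkyne of two carbons. C1 carries the bromine, C7 carries the hydrogen, and a triple bond joins them.

Which atom meets which? You read that from the labels. The two ends of the chain, C3 and S8, each meet one alkyne carbon: C3 bonds to C7, the carbon with the hydrogen, and S8 bonds to C1, the carbon with the bromine.

What is new in the product? It holds a five-membered ring of C3, N5, S8, C1 and C7, and the formal charges are gone. C3 bears the benzene ring, C7 its hydrogen and C1 its bromine.

In this class two molecules meet at the saddle point; level, geometries and harmonic frequencies: B3LYP-D3(BJ)/def2-SVP, gas phase; both barriers count from the separated molecules. The energy that vibrations keep at absolute zero, the zero-point energy, differs between starting point and saddle point: that difference is added. A correction of +0.2 kcal/mol leads from 8.1 kcal/mol in electronic energy to 8.3 kcal/mol with zero-point energy. 337 reactions counted for the class: a median correction of +0.5 kcal/mol, four in five between +0.3 kcal/mol and +0.8 kcal/mol. A margin of 0.3 kcal/mol around the electronic barrier plus 0.5 kcal/mol took in at least four in five of these reactions: keep it for a further reaction. 8.1 kcal/mol plus 0.5 kcal/mol makes 8.6 kcal/mol; computed: 8.3 kcal/mol; the gap, 0.3 kcal/mol, lies inside the margin.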